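The forecaster began from one drawing: `COC(=O)[C:1](/[CH:7]=[N:3]/c1ccoc1)=[N+:2]=[N-:6]>>COC(=O)[c:1]1[cH:7][n:3](-c2ccoc2)[n:6][n:2]1`. The forecaster thought that the imine nitrogen N3 would swing onto the terminal diazo nitrogen N6 and shut the ring. As drawn, from left to right, this step is a ring closure of an alpha-diazoimine to a 1,2,3-triazole.

What does the drawing itself say? The open form runs along a chain from N6 through N2, C1 and C7 to N3. N2 and N6 are the two nitrogens of the diazo group on C1. C1 also carries the ester group, and N3, double-bonded to C7, carries the furan ring. The one bond that forms is N3-N6, and none breaks.

How easy should the closure be? The forecaster pictured the lone pair on N3 as the nucleophilic end of the chain and N6 as its electrophilic end. The forecaster reasoned that this closure would be easy by nature, because the conjugated backbone would already hold the two ends close, and because the product would gain aromatic stabilization.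

What should the substituents do to that? The ester group on C1 was thought to raise the barrier somewhat, since it should leave the diazo unit less eager to give up its delocalized form. The furan ring on N3 was thought to enhance the nucleophilicity of N3 slightly and offset part of that effect. The forecaster concluded that the ease of the closure and the mild retarding effect of the ester would combine into the barrier.

Where along the path should the saddle point lie? The forecaster reasoned that a closure strongly downhill toward an aromatic ring should come early. The new N3-N6 bond should then still be long at that point, with the product value some way off.

How high is the climb, then? The level is ωB97M-V/def2-TZVP//B3LYP-D3(BJ)/def2-SVP in the gas phase and the energies are given in free energy (low modes after Grimme, 1 atm), unless something else is named; a barrier is counted from the minimum at the reactant end of the path. The calculation gives a 10.6 kcal/mol barrier in free energy (low modes after Grimme, 1 atm) above the minimum at the reactant end of the path at ωB97M-V/def2-TZVP//B3LYP-D3(BJ)/def2-SVP in the gas phase. The blind forecast of 13.0 kcal/mol for the barrier in free energy (low modes after Grimme, 1 atm) above the minimum at the reactant end of the path at ωB97M-V/def2-TZVP//B3LYP-D3(BJ)/def2-SVP in the gas phase was 2.4 kcal/mol too high.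

What lies between the two ends of the path? The path runs in one stage, through a saddle point with a single imaginary frequency of 146i cm-1. The step as a whole comes with a -14.6 kcal/mol reaction energy in free energy (low modes after Grimme, 1 atm) between the minima at the two ends of the path at ωB97M-V/def2-TZVP//B3LYP-D3(BJ)/def2-SVP in the gas phase.

How long is the new bond at the saddle point? The optimised structures have an N3-N6 distance of 1.36 Å at the product end of the path and an N3-N6 distance of 2.18 Å at the transition state. The forecast of 2.10 Å for N3-N6 was 0.08 Å too short, which counts as a hit.

What happens to the charges at the two ends of that bond? The bond orders are of Wiberg's kind, in the IAO basis and the charges are IAO charges, at B3LYP-D3(BJ)/def2-SVP. One end carries a charge of -0.29 e on N3 at the reactant end of the path and a charge of -0.22 e on N3 at the transition state. The other end carries a charge of -0.03 e on N6 at the reactant end of the path and a charge of -0.02 e on N6 at the transition state.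

And how far have the bonds of the ring moved by the saddle point? The forming bond has an N3-N6 bond order of 0.35, and N3-N6 stands at 26% of its change in bond order. Along the rest of the chain the calculation has a C7-C1 bond order of 1.18, an N3-C7 bond order of 1.66 and an N2-N6 bond order of 2.22. The blind forecast that the transition state would be early holds: this is an early transition state.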